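`CC[C:4]#[N+:1][CH2-:6].CCO[C:2]#[CH:3]`

Right, structures. I read the left partner atom by atom. C4 carries an ethyl group. C4 is joined to N1 by a triple bond, and N1 bears a formal plus charge. N1 is bonded to C6, a methylene end with a formal minus charge. Now the other partner. C2 carries an ethoxy group through its oxygen. C3 is the terminal carbon and holds one hydrogen. C2 and C3 share a triple bond. So the ethoxy group stands on one alkyne carbon, and the other alkyne carbon has no substituent. Here is the step as drawn: `CC[C:4]#[N+:1][CH2-:6].CCO[C:2]#[CH:3]>>CCO[C:2]1=[CH:3][CH2:6][N:1]=[C:4]1CC`. The step drawn here, read from left to right, is a 1,3-dipolar cycloaddition of a nitrile ylide to an alkyne.

I match atoms across the arrow. Nothing leaves: each atom on the left reappears on the right. Two bonds form: C4-C2 and C6-C3. I check the drawn product. It holds a five-membered ring. On the right C2 still carries the ethoxy group and C4 still carries the ethyl group. C2-C3 and C4-N1 are each drawn triple on the left and double on the right. C6 is a ring methylene between C3 and N1. N1 stands in the ring between C6 and C4. That settles the bookkeeping. What stays open is the energy and the place of the saddle point. I fix my terms now. Here the level is B3LYP-D3(BJ)/def2-SVP in the gas phase, energies are told in electronic energy and a barrier is measured from the complex of the two partners, save where something else is named. Charges are IAO charges and bond orders are Wiberg bond orders in the IAO basis.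

I take the atoms that must meet: C4 with C2, C6 with C3. Once 25% of the stretch of the path in which the bonds change lies behind, the electronic energy at B3LYP-D3(BJ)/def2-SVP in the gas phase has come to 10.9 kcal/mol above the complex of the two partners; C4-C2 measures 2.33 Å (bond order 0.18), C6-C3 measures 2.87 Å (0.13). Where does the transition state lie? The transition state is reached at 28% of the stretch of the path in which the bonds change. How high does it stand? The calculation gives a 10.9 kcal/mol barrier above the complex of the two partners, in electronic energy at B3LYP-D3(BJ)/def2-SVP in the gas phase. Beside it stands a 12.0 kcal/mol barrier above the complex of the two partners, in electronic energy at ωB97M-V/def2-TZVP//B3LYP-D3(BJ)/def2-SVP in the gas phase. Is the transition state early or late by bond order? At the transition state the two forming bonds stand, on average, at 17% of their change in bond order; under 40% counts as early and over 60% as late, so it is early; the per cent of the stretch measures something else, the place on the way. The path has a single stage.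

I read C4-C2 and C6-C3 again. Once 75% of the stretch of the path in which the bonds change lies behind, the electronic energy at B3LYP-D3(BJ)/def2-SVP in the gas phase has come to 35.7 kcal/mol below the complex of the two partners; C4-C2 measures 1.70 Å (bond order 0.89), C6-C3 measures 2.14 Å (0.77). The path goes on beyond the point at 75% of that stretch: the energy there is still 60.1 kcal/mol above the minimum at the product end of the path. The step as a whole carries a -95.8 kcal/mol reaction energy between the minima at the two ends of the path, in electronic energy at B3LYP-D3(BJ)/def2-SVP in the gas phase.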